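`CC(=O)[CH:9]=[N+:4]=[N-:7].CCC(=O)/[CH:8]=[CH:6]/C`

Two new bonds have to be made in this step, C9-C8 and N7-C6, and neither is present in the starting materials. The reaction as drawn is `CC(=O)[CH:9]=[N+:4]=[N-:7].CCC(=O)/[CH:8]=[CH:6]/C>>CCC(=O)[C@@H:8]1[C@H:9](C(C)=O)[N:4]=[N:7][C@H:6]1C`. No connection between atoms is severed, but two drawn double bonds are given up: C9-N4 drops to a single bond, and C8-C6 drops to a single bond. N4 and N7 are drawn with a double bond between them on both sides of the arrow. On the left, C9 is the carbon of the diazo unit; it bears one hydrogen and an acetyl group, and it is joined to N4, the central nitrogen with the formal positive charge. N7 is the terminal nitrogen, with the formal negative charge. The second reactant is an open-chain ketone whose carbon-carbon double bond joins C8 and C6: C8 bears the propanoyl group and one hydrogen, and C6 bears a methyl group and one hydrogen. The two ends of the diazo unit each find a partner, C9 in C8 and N7 in C6. The product carries a five-membered ring, running C9, N4, N7, C6, C8. The acetyl group stays on C9, the propanoyl group on C8 and the methyl group on C6, and each of these three carbons is drawn as a stereocentre in the product.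

As drawn, from left to right, this step is a 1,3-dipolar cycloaddition of a diazo compound to an alkene. Along the path the bonds change in one stage. For the changes in the bonds, by bond order is meant the Wiberg bond order in the IAO basis. For the energies that come next, unless the sentence names something else, read every energy as electronic energy at B3LYP-D3(BJ)/def2-SVP in the gas phase and every barrier as measured from the complex of the two partners.

Where along the path does the transition state lie? The transition state comes at 46% of the stretch of the path in which the bonds change. The atoms to watch are C9 with C8 and N7 with C6: the point at 46% of the stretch of the path in which the bonds change has an electronic energy at B3LYP-D3(BJ)/def2-SVP in the gas phase of 20.8 kcal/mol above the complex of the two partners, with 2.28 Å for C9-C8 (bond order 0.33), 2.05 Å for N7-C6 (0.42). How high is the barrier from the complex of the two partners? The calculation gives a barrier that comes to 20.8 kcal/mol above the complex of the two partners, in electronic energy at B3LYP-D3(BJ)/def2-SVP in the gas phase. Beside it stands a barrier that comes to 22.8 kcal/mol above the complex of the two partners, in electronic energy at ωB97M-V/def2-TZVP//B3LYP-D3(BJ)/def2-SVP in the gas phase. How far have the two forming bonds come at the transition state? The two forming bonds have made 39% of their change in bond order at the transition state, on average: by that measure (under 40% early, over 60% late) it is early; where it lies on the way, in per cent of the stretch, is another measure.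

What do C9-C8 and N7-C6 look like close to the end of the stretch? The point at 97% of the stretch of the path in which the bonds change has an electronic energy at B3LYP-D3(BJ)/def2-SVP in the gas phase of 6.8 kcal/mol below the complex of the two partners, with 1.72 Å for C9-C8 (bond order 0.87), 1.57 Å for N7-C6 (0.92). From the point at 97% of that stretch the energy has 7.4 kcal/mol yet to fall to the minimum at the product end of the path. Overall the step has a reaction energy that comes to -14.2 kcal/mol between the minima at the two ends of the path, in electronic energy at B3LYP-D3(BJ)/def2-SVP in the gas phase. On the same geometries the more reliable ωB97M-V/def2-TZVP gives this step a reaction energy of -23.1 kcal/mol.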